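`COC[C:2]1=[C:5](OC)[CH2:8][S:1](=O)(=O)[CH2:3]1`

A methoxymethyl group sits on C2 and a methoxy group on C5, the two alkene carbons of the ring in the reactant, and the reaction as drawn is `COC[C:2]1=[C:5](OC)[CH2:8][S:1](=O)(=O)[CH2:3]1>>COC[C:2]([C:5](OC)=[CH2:8])=[CH2:3].O=[S:1]=O`. As drawn, from left to right, this step is a cheletropic loss of sulfur dioxide from a 3-sulfolene to a diene. The reactant is a five-membered ring of four carbons and one sulfur: C2 and C5 are joined by the ring double bond, C5 is bonded to the methylene carbon C8, C2 is bonded to the methylene carbon C3, and C8 and C3 are each bonded to S1, which closes the ring. Besides these two carbons, S1 carries two doubly bonded oxygens. C8 and C3 bear two hydrogens each and no other substituent. C8 stands next to C5, the carbon with the methoxy group, and C3 stands next to C2, the carbon with the methoxymethyl group. The methoxy group is attached to C5 through its oxygen, and the methoxymethyl group is attached to C2 through its methylene carbon, so C5 bears an oxygen directly and C2 a carbon. Two bonds break in this step: C8-S1 and C3-S1. C8-C5 rises to a double bond, C2-C3 rises to a double bond, and C5-C2 drops to a single bond. New in the open-chain diene `[CH2:3]=[C:2](COC)[C:5](=[CH2:8])OC` are the two double bonds to the methylene ends C8 and C3, joined through the single bond C5-C2. S1 now bears its two oxygens alone, as sulfur dioxide, `O=S=O`. On geometries from B3LYP-D3(BJ)/def2-SVP throughout: electronic energies in the gas phase, with barriers from the reactant at its lowest located minimum. The barrier of this step: 17.5 kcal/mol at B3LYP-D3(BJ)/def2-SVP; 31.8 kcal/mol at ωB97M-V/def2-TZVP; the move, +14.3 kcal/mol. Among the 477 steps of its class computed alike the median move is +14.2 kcal/mol; between +13.2 kcal/mol and +15.4 kcal/mol lie eight of ten: this step lies inside that span. The barrier at B3LYP-D3(BJ)/def2-SVP with the class's median added came within 1.2 kcal/mol of the barrier at ωB97M-V/def2-TZVP in eight of ten or more of these steps: allow for as much on a next step of the class. For this step the sum is 31.7 kcal/mol and the barrier at ωB97M-V/def2-TZVP 31.8 kcal/mol: 0.1 kcal/mol apart, within the allowance.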